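Question: for the fragmentation `[H]/N=[CH:1]\[C:3](C)=[C:5](\O)[O:2]C>>[H]/N=[CH:1]\[O:2]C.C[C:3]#[C:5]O`, how high is the barrier, and by how much does the number differ among the levels applied to it?

Three bonds are made or broken. C1-O2 forms, C3-C1 breaks and C5-O2 breaks. In the reactant `[H]/N=[CH:1]\[C:3](C)=[C:5](\O)[O:2]C`, C1 is the imine carbon and is attached to C3. C3 carries a methyl group and is doubly bonded to C5. C5 bears a hydroxyl group and the methoxy oxygen O2. The methoxy group therefore has to pass from C5 to C1 while C1 is released from C3. What remains of C3 and C5 is drawn with a triple bond in the product `C[C:3]#[C:5]O`, and the imine carbon with its methoxy group is the product `[H]/N=[CH:1]\[O:2]C`. At the saddle point the reacting atoms C1, O2, C5 and C3 form a ring of four atoms.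

The saddle point and the minima on both sides were optimised at B3LYP-D3(BJ)/def2-SVP; each of the other levels enters as a single point on those structures. As convention for the energies, what follows is electronic energy at B3LYP-D3(BJ)/def2-SVP in the gas phase wherever nothing else is named, with each barrier counted from the minimum at the reactant end of the path.

Three things are open. What does the dispersion term do to the barrier? What does the change to the other level do to it? How high is the barrier at each level?

On the dispersion term: at B3LYP-D3(BJ)/def2-SVP, in electronic energy, the D3(BJ) dispersion term moves the barrier, counted from the minimum at the reactant end of the path, by 0.7 kcal/mol, which counts as about the same.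

On the change of level: set against B3LYP-D3(BJ)/def2-SVP, ωB97M-V/def2-TZVP//B3LYP-D3(BJ)/def2-SVP raises the barrier, counted from the minimum at the reactant end of the path, by 1.8 kcal/mol, both in electronic energy in the gas phase.

Now the barriers themselves, in the same order of levels. For the four-membered saddle point the calculation gives a 94.3 kcal/mol barrier in electronic energy above the minimum at the reactant end of the path at B3LYP-D3(BJ)/def2-SVP in the gas phase. The single point that leaves the dispersion term aside yields a 93.7 kcal/mol barrier in electronic energy above the minimum at the reactant end of the path at B3LYP/def2-SVP//B3LYP-D3(BJ)/def2-SVP in the gas phase. The third value is a 96.1 kcal/mol barrier in electronic energy above the minimum at the reactant end of the path at ωB97M-V/def2-TZVP//B3LYP-D3(BJ)/def2-SVP in the gas phase.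

The reaction energies come next, again level by level. Between the reactant and the two fragments lies a 36.4 kcal/mol reaction energy in electronic energy between the minima at the two ends of the path at B3LYP-D3(BJ)/def2-SVP in the gas phase. Next stands a 34.8 kcal/mol reaction energy in electronic energy between the minima at the two ends of the path at B3LYP/def2-SVP//B3LYP-D3(BJ)/def2-SVP in the gas phase. The series closes with a 35.9 kcal/mol reaction energy in electronic energy between the minima at the two ends of the path at ωB97M-V/def2-TZVP//B3LYP-D3(BJ)/def2-SVP in the gas phase.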